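`C[CH:9]=[O:5].C[C:6]1([CH3:2])O[CH2:7]1`

Read from the drawing, C9 of the aldehyde carries one methyl group and one hydrogen beside its double bond to O5, while C6 of the epoxide carries two methyl groups, one of them the C2 methyl with its hydrogen H2, and C7 is a methylene: `C[CH:9]=[O:5].C[C:6]1([CH3:2])O[CH2:7]1>>C[CH:9]([OH:5])[CH2:7]O[C:6](C)=[CH2:2]`. A carbon-carbon bond forms, a hydrogen-oxygen bond forms, a carbon-carbon bond breaks, a carbon-hydrogen bond breaks, a carbon-carbon single bond becomes a double bond and a carbon-oxygen double bond becomes a single bond: this step and the other members of its class, steps that start from two molecules, taken from a public data set and computed anew, share this pattern of bonds. For the class it counts which bonds change and which of them share an atom, nothing else in the molecules; no member has more than 10 non-hydrogen atoms. Both reactants are neutral as drawn, and the one product holds every heavy atom of the two. The three-membered ring of the epoxide consists of C6, C7 and one oxygen atom. Its C6-C7 bond breaks, and C7-C9 forms, joining the methylene carbon to the aldehyde carbon. H2 is one of the three hydrogens on C2: C2-H2 breaks, and H2-O5 forms on the aldehyde oxygen. C9-O5 drops to a single bond, and C6-C2 rises to a double bond. At the saddle point the reacting atoms form a ring of six atoms. The product is an open chain: C9 now bears a hydroxyl group beside its methyl group and hydrogen, the oxygen on C7 links that methylene to C6, and C6 bears a methyl group and the terminal methylene C2 of an enol ether. On geometries from B3LYP-D3(BJ)/def2-SVP throughout: electronic energies in the gas phase, with barriers from the separated molecules. At M06-2X/def2-TZVP this step's barrier is 57.5 kcal/mol, at ωB97M-V/def2-TZVP 58.5 kcal/mol: a move by +1.0 kcal/mol. Over 48 steps of the class, computed alike, that change has a median of +1.4 kcal/mol; its middle eight tenths run from +0.3 kcal/mol to +2.6 kcal/mol: this step lies inside that span. For a next step computed alike expect the barrier at ωB97M-V/def2-TZVP within 1.2 kcal/mol of its barrier at M06-2X/def2-TZVP plus the class's median: it held in eight of ten or more of these steps. Left as it stands, this step's 57.5 kcal/mol at M06-2X/def2-TZVP lies 1.0 kcal/mol from its barrier at ωB97M-V/def2-TZVP; the class's median added gives a sum of 58.9 kcal/mol, 0.4 kcal/mol away: within the allowance. The 48 steps counted include this step.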